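Let us start at the reactant end, with both partners intact on the board. One is methanol, `C[OH:2]`, where O2 carries H2. The other is `[H]/[N:5]=[NH+:1]\[N:8]=C(\C)[O-]`: a chain of three nitrogens, N5 at the open end with its own hydrogen, N1 in the middle with the formal positive charge, and N8 joined to the carbon that bears the methyl group and the negatively charged oxygen. The product is `CC(=O)[NH:8][NH:1][NH:5][O:2]C`.

We read the changes off the two drawings. O2-H2 breaks. N8-H2 forms, so the hydrogen of methanol ends up on the nitrogen next to the carbonyl carbon. N5-O2 forms, so the methoxy oxygen ends up on the open end of the nitrogen chain. N5-N1 is drawn double on the left and drops to a single bond on the right; the bond from N8 to carbon likewise drops from double to single, while that carbon's bond to oxygen rises from single to double. The methanol is thus split across the two ends of the three-nitrogen unit.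

That leaves us with questions. Does the hydrogen go across in company with the oxygen, or does one of them move while the other waits? Where on the way does the transition state come? How high is the climb?

Two conventions go up in the corner of the board. For the bonds, by bond order is meant the Wiberg bond order in the IAO basis, by charge the IAO charge. For the energies, what follows is electronic energy at B3LYP-D3(BJ)/def2-SVP in the gas phase wherever nothing else is named, with each barrier counted from the complex of the two partners.

Now we walk along the path. At the start of the stretch we look at where H2 stands between O2 and N8, and at the gap between O2 and N5: 1% into the stretch of the path in which the bonds change, the electronic energy at B3LYP-D3(BJ)/def2-SVP in the gas phase stands at 23.7 kcal/mol above the complex of the two partners; N5-O2 is 2.26 Å long (bond order 0.06), N8-H2 is 1.64 Å long (0.16), O2-H2 is 0.99 Å long (0.72).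

The next thing to watch is the hydrogen on its way between its two partners, and the oxygen facing N5. We go to the top of the profile and look at the same three contacts there: 28% into that stretch the energy stands at 44.6 kcal/mol; N5-O2 is 2.13 Å long (bond order 0.35), N8-H2 is 1.11 Å long (0.67), O2-H2 is 1.54 Å long (0.23).

What of the sequence over the whole path? For the two bonds to the hydrogen, along the path N8-H2 and O2-H2 change together. For the bond from the oxygen to the nitrogen chain, along the path N5-O2 lags behind N8-H2.

That leaves the height of the climb. The path we have followed has a 44.6 kcal/mol barrier in electronic energy above the complex of the two partners at B3LYP-D3(BJ)/def2-SVP in the gas phase. A single-point energy on the same geometries yields a 46.9 kcal/mol barrier in electronic energy above the complex of the two partners at ωB97M-V/def2-TZVP//B3LYP-D3(BJ)/def2-SVP in the gas phase.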